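Notes to self on the azide plus alkyne ring closure, starting at the reactant end where the two molecules are still separate and every bond is as drawn. The azide is `C=C[N:4]=[N+:7]=[N-:2]`: a vinyl group sits on N4, N7 is the central nitrogen with the formal positive charge, and N2 is the terminal nitrogen with the formal negative charge. The alkyne is `CC[C:1]#[C:9]C(=O)OC`: C1 carries the ethyl group, C9 carries the methyl ester group. The product is `C=C[n:4]1[n:7][n:2][c:9](C(=O)OC)[c:1]1CC`, a five-membered ring made of three nitrogens and two carbons.

Bookkeeping from the drawings. N4-C1 forms and N2-C9 forms, so the vinyl-bearing nitrogen ends up next to the ethyl-bearing carbon, and the terminal nitrogen ends up next to the ester-bearing carbon. Nothing breaks outright. The three bonds N4-N7, N7-N2 and C1-C9 stay in place as ring bonds of the product, and I leave their bond orders to the calculation. At the saddle point the reacting atoms N4, N7, N2, C9 and C1 form a ring of five atoms.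

Questions to carry along the path. Where in the stretch of bond change does the transition state sit? How high is it? How do N4-C1 and N2-C9 compare at the top? Does the path run through in one go or pause somewhere? And where do the atoms stand at the product end?

Conventions, so I do not have to look them up again: bond orders are Wiberg bond orders in the IAO basis. Also, the level is B3LYP-D3(BJ)/def2-SVP in the gas phase and the energies are given in electronic energy, unless something else is named; a barrier is counted from the complex of the two partners.

Shape of the path to begin with: the path has a single stage. The things to look at on the way are the two nitrogen-carbon distances across the gap and the bond order that each carries. Following the computed path, at 33% of the stretch of the path in which the bonds change the electronic energy at B3LYP-D3(BJ)/def2-SVP in the gas phase is 21.3 kcal/mol above the complex of the two partners, with N4-C1 at 2.15 Å (bond order 0.28), N2-C9 at 2.21 Å (0.27). As for the place of the saddle point, the transition state comes at 33% of the stretch of the path in which the bonds change. On the comparison of the two new bonds, at the transition state, N4-C1 and N2-C9 are about equally far along. As for the character of the top, judged by how far the bond changes have come, the transition state is early.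

The height, then. The path's own level gives a 21.3 kcal/mol barrier in electronic energy above the complex of the two partners at B3LYP-D3(BJ)/def2-SVP in the gas phase. A single-point energy on the same geometries gives a 24.2 kcal/mol barrier in electronic energy above the complex of the two partners at ωB97M-V/def2-TZVP//B3LYP-D3(BJ)/def2-SVP in the gas phase.

Past the top, the thing to watch is when each new bond gets to the midpoint of its own change. For the bond at the ethyl-bearing carbon, N4-C1 reaches half of its change at 59% of the stretch of the path in which the bonds change. For the bond at the ester-bearing carbon, N2-C9 reaches half of its change at 57% of that stretch.

Last stop is the product end. What to check there: whether the two nitrogen-carbon contacts now have ring-bond lengths, what bond orders they carry, and where the energy stands relative to the starting complex. Close to the end of the stretch, at 98% of the stretch of the path in which the bonds change the electronic energy at B3LYP-D3(BJ)/def2-SVP in the gas phase is 39.0 kcal/mol below the complex of the two partners, with N4-C1 at 1.47 Å (bond order 1.14), N2-C9 at 1.40 Å (1.24).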